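`O=[c:6]1[o:1][c:9](C2CCCC2)[n:7][s:8]1`

Notes to self, straight from the drawing: a cyclopentyl group sits on C9, and a carbonyl oxygen outside the ring sits on C6. Those are the two substituents on the ring; O1, N7 and S8 carry none. Labelled, the reactant is `O=[c:6]1[o:1][c:9](C2CCCC2)[n:7][s:8]1`, and the whole step as drawn is `O=[c:6]1[o:1][c:9](C2CCCC2)[n:7][s:8]1>>O=[C:6]=[O:1].C1CCC([C:9]#[N+:7][S-:8])C1`. As drawn, from left to right, this step is a loss of carbon dioxide from a 1,3,4-oxathiazol-2-one to a nitrile sulfide.

The heterocycle is five-membered and holds two carbons, one oxygen, one nitrogen and one sulfur. The cyclopentyl group is a separate ring of five carbons, attached by one single bond. Going round the heterocycle by its labels: C6 is bonded to O1 and S8, O1 to C9, C9 to N7, and N7 to S8. So C6 stands between the ring oxygen and the sulfur, and C9 stands between the ring oxygen and the nitrogen. The reactant has no formal charges as drawn.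

Two bonds break: C9-O1 and S8-C6. No new bond forms between atoms that were apart. With these two ring bonds gone, the ring is open in two places and the reactant becomes two molecules.

One fragment is C6 with its carbonyl oxygen and O1, which gives `O=[C:6]=[O:1]`, carbon dioxide. C6-O1 is drawn single in the ring and rises to a double bond here, so C6 ends up with two double bonds to oxygen.

The other fragment is the chain of C9, N7 and S8, which gives `C1CCC([C:9]#[N+:7][S-:8])C1`. C9-N7 is drawn as a triple bond in this product, with a formal positive charge on N7 and a formal negative charge on S8. The nitrogen-sulfur link is present on both sides of the arrow, and S8 ends up as a terminal atom bonded to nitrogen alone. The cyclopentyl group stays on C9 throughout, so it is the one substituent of this product. The ring carbon attached to C9 carries one hydrogen.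

A bond's progress is the share made of its change in Wiberg bond order from end to end of the path; the energies, electronic, in the gas phase, at B3LYP-D3(BJ)/def2-SVP, count from the minimum at the reactant end of the path. The step has a barrier of 32.4 kcal/mol and a reaction energy of +9.1 kcal/mol. The saddle point in numbers: C9-O1 2.05 Å (bond order 0.26) and S8-C6 2.20 Å (bond order 0.53). At the saddle point the two breaking bonds have come 63% of their way on the mean; its class, 144 steps computed alike, has a median of 62%, with eight of ten from 61% to 62%: this step lies at the upper edge of that span, within a point of its end. Cut in two at their median reaction energy, +8.4 kcal/mol, these steps stand so: the less uphill half has its saddle points at a median of 62%, the other half at 62%: within a point of each other: in this class the two halves do not part; this step is of the more uphill half. Its class beside two others computed alike, in the order of their median reaction energies; each gives that median and the median of how far the bonds have come at the saddle points: 31 steps of the kind a gas-phase insertion of a singlet carbene into the O-H bond of a single alcohol molecule: -60.7 kcal/mol, 59%; 32 steps of the kind a cycloreversion of a primary ozonide to a carbonyl oxide and a carbonyl compound: -10.1 kcal/mol, 54%; this step's own class, 144 steps: +8.4 kcal/mol, 62%. Over the steps of this step's class the bond in C9-O1's place is the further along at the saddle point in 100 of every 100, the one in S8-C6's place in 0; in 0 the two are level or no call can be made; in this step C9-O1 is the further along. In this step's class the bonds have come within one point of the class's median in eight of ten or more of the steps: so much to allow for on a next step of the class.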